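Question: follow this reaction along its path from the reactant end to the product end, and state where the transition state lies and how high the barrier stands.

At the reactant end of the path stand the azide `N#CC[N:9]=[N+:4]=[N-:1]` and the alkene `CC(C)(C)O[C:5](C)=[CH2:7]`. The step as drawn is `N#CC[N:9]=[N+:4]=[N-:1].CC(C)(C)O[C:5](C)=[CH2:7]>>CC(C)(C)O[C@@:5]1(C)[N:1]=[N:4][N:9](CC#N)[CH2:7]1`. As drawn, from left to right, this step is a 1,3-dipolar cycloaddition of an azide to an alkene.

In the azide, three nitrogens form a chain: N9 carries the cyanomethyl group, N4 in the middle has a formal positive charge, and N1 at the terminus has a formal negative charge. In the alkene, the double bond joins C5 to C7. C5 carries a methyl group and the oxygen of the tert-butoxy group, and C7 is the methylene end.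

The drawing joins N9 to C7 and N1 to C5. Two bonds form, N9-C7 and N1-C5. C7-C5 drops to a single bond, and N9-N4 drops to a single bond as well. The drawn product `CC(C)(C)O[C@:5]1(C)[CH2:7][N:9](CC#N)[N:4]=[N:1]1` holds a five-membered ring. Around that ring run N1, N4, N9, C7 and C5, with a double bond drawn between N1 and N4. The cyanomethyl group stays on N9, and the methyl and tert-butoxy groups stay on C5, which is a stereocentre in the drawing. In the drawing, the cyano group and the tert-butyl group keep all their bonds.

What follows is electronic energy at B3LYP-D3(BJ)/def2-SVP in the gas phase, with each barrier counted from the complex of the two partners, wherever nothing else is named. By bond order is meant the Wiberg bond order in the IAO basis.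

Look at N9-C7 and N1-C5: the point at 2% of the stretch of the path in which the bonds change has an electronic energy at B3LYP-D3(BJ)/def2-SVP in the gas phase of 13.1 kcal/mol above the complex of the two partners, with 2.51 Å for N9-C7 (bond order 0.05), 2.61 Å for N1-C5 (0.05). Where does the transition state lie? The transition state lies at 44% of the stretch of the path in which the bonds change. How high does the barrier stand? The calculation gives a 23.0 kcal/mol barrier above the complex of the two partners, in electronic energy at B3LYP-D3(BJ)/def2-SVP in the gas phase. Beside it stands a 28.9 kcal/mol barrier above the complex of the two partners, in electronic energy at ωB97M-V/def2-TZVP//B3LYP-D3(BJ)/def2-SVP in the gas phase. How far have the two forming bonds come at the transition state? The two forming bonds have made 36% of their change in bond order at the transition state, on average: by that measure (under 40% early, over 60% late) it is early; where it lies on the way, in per cent of the stretch, is another measure. Along the path the bonds change in one stage.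

Then, at N9-C7 and N1-C5, the point at 50% of the stretch of the path in which the bonds change has an electronic energy at B3LYP-D3(BJ)/def2-SVP in the gas phase of 22.6 kcal/mol above the complex of the two partners, with 2.06 Å for N9-C7 (bond order 0.44), 2.08 Å for N1-C5 (0.41). At 50% of that stretch the path is not yet at its end: the energy there lies 45.0 kcal/mol above the minimum at the product end of the path. The step has a -22.4 kcal/mol reaction energy between the minima at the two ends of the path, in electronic energy at B3LYP-D3(BJ)/def2-SVP in the gas phase.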